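Question: how far along its path does the saddle point of this step lie, and where does that place the step among the others of its class?

At the reactant end of the path, before any bond has started to change, the step stands as drawn: `O=[N+]([O-])c1ccc([N+:3]([CH-:9][CH:7]=[CH2:5])=[CH2:2])cc1>>O=[N+]([O-])c1ccc([N:3]2[CH:9]=[CH:7][CH2:5][CH2:2]2)cc1`. The step drawn here, read from left to right, is a 1,5-electrocyclisation of a C-vinyl azomethine ylide.

The reactant is an open chain of five atoms, running C2, N3, C9, C7, C5, and it hangs on a benzene ring at N3. N3 carries the formal positive charge. It has a double bond to C2, a single bond to C9 and a single bond to a carbon of the benzene ring. C9 carries the formal negative charge, bears one hydrogen and is joined by a single bond to C7. C7 bears one hydrogen and has a double bond to C5. The two ends of the chain, C2 and C5, are methylene ends, each with two hydrogens.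

As for what sits on or next to the reacting atoms, the carbons C2, C9, C7 and C5 bear hydrogens and nothing else. The one substituent of the chain is the aryl group on N3. That benzene ring carries a nitro group on the carbon para to N3, four ring bonds' worth of distance being absent from the reacting atoms themselves: the nitro group stands outside the chain, and the aryl group is the same on both sides of the arrow.

The chain ends are the atoms that have to meet. C2-C5 forms, and this new bond closes the chain into a five-membered ring made of N3, C9, C7, C5 and C2. Three further bonds of the chain change their order. C9-C7 rises to a double bond. N3-C2 drops to a single bond. C7-C5 drops to a single bond.

The product therefore has a neutral N3 with three single bonds, to C2, to C9 and to the aryl group. Its ring holds one double bond, C9-C7, attached to the nitrogen at C9, and two neighbouring methylene groups, C5 and C2. The path traced from the saddle point down to both ends joins these two structures.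

How far a bond has come means the share that it has made of its change in Wiberg bond order between the path's two ends; energies are electronic, at B3LYP-D3(BJ)/def2-SVP, in the gas phase, counted from the minimum at the reactant end of the path. The step has a barrier of 7.9 kcal/mol and a reaction energy of -47.8 kcal/mol. The saddle point in numbers: C2-C5 2.52 Å (bond order 0.43). There the forming bond has come 30% of its way; in its class, 95 steps computed alike, the median is 31% and eight of ten lie between 30% and 33%: this step lies at the lower edge of that span, within a point of its end. Cut in two at their median reaction energy, -40.9 kcal/mol, these steps stand so: the more downhill half has its saddle points at a median of 31%, the other half at 32%: within a point of each other: in this class the two halves do not part; this step is of the more downhill half. Its class beside two others computed alike, in the order of their median reaction energies; each gives that median and the median of how far the bonds have come at the saddle points: this step's class, 95 steps: -40.9 kcal/mol, 31%; a [3,3]-sigmatropic rearrangement of an allylic imidate to an amide (the Overman type), 97 steps: -19.2 kcal/mol, 45%; a retro-Diels-Alder loss of carbon dioxide from the bicyclic adduct of a 2-pyrone and an alkene, 59 steps: -8.5 kcal/mol, 54%. In this step's class the bonds have come within 2 points of the class's median in eight of ten or more of the steps: so much to allow for on a next step of the class.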